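`C[C:4](=[O:1])[O:5][CH2:8][CH:2]1CCCC1`

Which of the bonds H2-O1, H2-C2 and C8-O5 have to be made, and which broken, in `C[C:4](=[O:1])[O:5][CH2:8][CH:2]1CCCC1>>C[C:4]([OH:1])=[O:5].C1CC[C:2](=[CH2:8])C1`?

As drawn, from left to right, this step is an ester pyrolysis (syn elimination of an acid from a carboxylic or carbonic ester).

One bond forms and two break. H2-O1 is the new bond; H2-C2 breaks and C8-O5 breaks. The hydrogen H2 therefore passes from carbon C2 to oxygen O1, and the oxygen O5 parts from carbon C8.

What does the reactant carry at these atoms? It is the acetate ester of cyclopentylmethanol. The carbonyl carbon C4 bears a methyl group, a double bond to O1 and a single bond to O5. From O5 the chain runs to C8, a methylene carbon with two hydrogens, and C8 is joined to C2. C2 belongs to a five-membered ring of carbons: it bears H2, the group C8 and two ring methylene neighbours. The ring has no further substituent.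

What is new in the products? The step gives two molecules. In acetic acid, O1 bears the former H2, C4-O1 drops to a single bond and O5-C4 rises to a double bond. In methylenecyclopentane, C2-C8 rises to a double bond, C2 has lost its hydrogen, and C8 stands as the methylene end outside the intact five-membered ring.

How are the reacting atoms connected at the saddle point? There they form a ring of six atoms: O1, C4, O5, C8, C2 and H2.

Electronic energies in the gas phase, barriers from the reactant at its lowest located minimum; both levels on geometries from B3LYP-D3(BJ)/def2-SVP. Between B3LYP-D3(BJ)/def2-SVP and B3LYP-D3(BJ)/def2-TZVP this step's barrier moves by -0.8 kcal/mol: from 48.2 kcal/mol to 47.4 kcal/mol. Of its class 95 steps are computed alike: for them that move has a median of -1.0 kcal/mol, and eight of ten lie between -1.9 kcal/mol and 0.0 kcal/mol: this step lies inside that span. A next step of this class computed alike: its barrier at B3LYP-D3(BJ)/def2-SVP plus the class's median, give or take 1.0 kcal/mol, is what to expect at B3LYP-D3(BJ)/def2-TZVP: it held in eight of ten or more of these steps. For this step too the sum came within the allowance: 47.2 kcal/mol, 0.2 kcal/mol from its barrier at B3LYP-D3(BJ)/def2-TZVP; with nothing added the two barriers lie 0.8 kcal/mol apart; this step is one of the 95 steps counted.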